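A: Take `[CH2:9]=[CH:5]/[CH:4]=[CH:8]\[CH2:6]CC(C)C`. C6 carries the isobutyl group and the hydrogen H6. Its neighbour C8 is double-bonded to C4, then comes C5, double-bonded to the terminal carbon C9.

B: What must change if H6 moves to the far end of that chain?

A: H6-C6 breaks and H6-C9 forms. C6-C8 rises to a double bond, C4-C5 rises to a double bond, C8-C4 drops to a single bond and C5-C9 drops to a single bond.

B: Then where is the fork, if both paths share those bonds?

A: In the shape of the product. One path, the ZZ-alkenes path, ends at `[CH3:9]/[CH:5]=[CH:4]\[CH:8]=[CH:6]/CC(C)C`. The other, the EZ-alkenes path, ends at `[CH3:9]/[CH:5]=[CH:4]\[CH:8]=[CH:6]\CC(C)C`. Both drawings have C8 and C9 cis across C4-C5, and they differ across C6-C8.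

B: What would one expect from the structures alone?

A: The forecaster pictured a cyclic arrangement of C6, C8, C4, C5, C9 and H6. It reasoned that the isobutyl group on C6 could point outward from that ring or inward over it. It thought that an inward group would push its first methylene toward the hydrogen on C4 and that this should cost energy, but it mistook the contact: that hydrogen points outward, and the methylene would lie toward C9 instead. An outward group, it reasoned, should meet no such contact. The forecaster thought that the outward placement would give the EZ-alkenes path and that the inward placement would give the ZZ-alkenes path.

B: And the call between them?

A: The forecaster expected that the EZ-alkenes path would have the lower barrier. It guessed a size for that gap as well. Barriers are counted from the reactant at its lowest located minimum; unless something else is named they are given in electronic energy, in the gas phase, at ωB97M-V/def2-TZVP//B3LYP-D3(BJ)/def2-SVP. On direction, the blind forecast that the EZ-alkenes path would have the lower barrier holds: the barrier in electronic energy above the reactant at its lowest located minimum at ωB97M-V/def2-TZVP//B3LYP-D3(BJ)/def2-SVP in the gas phase on the EZ-alkenes path, 38.1 kcal/mol, is lower than that on the ZZ-alkenes path, 39.9 kcal/mol.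

B: And the size of the gap?

A: The blind forecast of 3.0 kcal/mol for the gap by which the EZ-alkenes path would lie below the other, both barriers taken in electronic energy above the reactant at its lowest located minimum at ωB97M-V/def2-TZVP//B3LYP-D3(BJ)/def2-SVP in the gas phase, came out 1.2 kcal/mol too large, which counts as a hit.

B: Where does that leave the two paths?

A: The EZ-alkenes path is favoured over the ZZ-alkenes path, of the paths computed, and in the calculation the barrier in electronic energy above the reactant at its lowest located minimum at ωB97M-V/def2-TZVP//B3LYP-D3(BJ)/def2-SVP in the gas phase of the ZZ-alkenes path lies 1.8 kcal/mol above that of the EZ-alkenes path.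

B: Now the moving hydrogen. What do the two saddle points look like?

A: Bond orders are Wiberg bond orders in the IAO basis and charges are IAO charges, at B3LYP-D3(BJ)/def2-SVP. On the EZ-alkenes path, H6-C9 at the EZ-alkenes transition state, 1.45 Å, and H6-C6, 1.44 Å, are about the same. In the same structure, H6-C6 and H6-C9 are about equally far along at the EZ-alkenes transition state.

B: And the ZZ-alkenes path?

A: H6-C9 at the ZZ-alkenes transition state, 1.44 Å, and H6-C6, 1.43 Å, are about the same. In the same way, at the ZZ-alkenes transition state, H6-C6 and H6-C9 are about equally far along.

B: Where along the path do they lie?

A: The transition state is central in both paths.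

B: Do the two structures part anywhere in their distances and charges?

A: Set side by side, the two paths are about the same in the H6-C9 distance, the H6-C6 distance, the charge on H6, the charge on C6 and the charge on C9, all at the transition state.

B: Does the calculation set the two products apart?

A: The reaction energy in electronic energy between the separate, relaxed molecules of the two sides at ωB97M-V/def2-TZVP//B3LYP-D3(BJ)/def2-SVP in the gas phase on the EZ-alkenes path, -3.4 kcal/mol, is lower than that on the ZZ-alkenes path, -2.2 kcal/mol.

B: And the barriers at the level used for the geometries?

A: The barrier in electronic energy above the reactant at its lowest located minimum at B3LYP-D3(BJ)/def2-SVP in the gas phase on the EZ-alkenes path, 34.4 kcal/mol, is lower than that on the ZZ-alkenes path, 36.3 kcal/mol.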